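How much of this transition state can a person work out from the drawn structures alone, and where does that estimate land?

Begin with what the forecaster could see: the two structures, the bonds that change, the level, the medium and the question. No number from the calculation reached it, neither a length nor an energy. The step as drawn is `FC(F)(F)C(F)(F)[CH:7]=[CH2:4].Clc1ccc([C:10](=[O:6])[O:5][OH:8])cc1>>FC(F)(F)C(F)(F)[C@H:7]1[CH2:4][O:8]1.Clc1ccc([C:10]([OH:6])=[O:5])cc1`. As drawn, from left to right, this step is an epoxidation of an alkene by a peracid (the Prilezhaev reaction). Partner A is `[CH2:4]=[CH:7]C(F)(F)C(F)(F)F`, which bears C4 and C7, and partner B is `[O:6]=[C:10]([O:5][OH:8])c1ccc(Cl)cc1`, which bears H8, O5, O6, O8 and C10.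

Read the labels slowly, since everything later hangs on them. On partner A the pentafluoroethyl group stands on C7, and C4 is the terminal methylene end. On partner B, O8 is the outer peroxide oxygen and carries H8, O5 joins O8 to C10, and O6 is the carbonyl oxygen on C10. On the product side O8 bridges C4 and C7, and the former H8 sits on O6. So C4-O8, C7-O8 and H8-O6 form, while O8-H8 and O8-O5 break.

Now follow the forecaster's reasoning from those drawings. The forecaster reasoned that the pentafluoroethyl group would deplete the pi bond and make partner A a poor nucleophile toward an electrophilic oxygen. It judged that this deactivation would outweigh the small help from the para-chloro group on partner B. A barrier raised above that of a simple terminal alkene was therefore expected. The forecaster reasoned that the entropy lost in a bimolecular step would add to that barrier in free energy. For the geometry, the forecaster pictured O8 closing on the less substituted carbon C4. The forecaster argued that hydrogen transfer would trail oxygen delivery, leaving O8-H8 only slightly stretched. The forecaster reasoned that a deactivated alkene would shift the saddle point toward the product side, and it judged the transition state central overall.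

Turn now to the structure itself. The calculation locates a saddle point with a single imaginary frequency of 481i cm-1. Start with the new bond at the terminal carbon, where the optimised geometry has C4-O8 measuring 2.00 Å at the transition state. The forecast of 2.00 Å for C4-O8 was exactly right, which counts as a hit. The other carbon needs a look as well: C4-O8 at the transition state, 2.00 Å, and C7-O8, 2.01 Å, are about the same.

Now go to the hydrogen. Partner B begins with O8-H8 measuring 0.99 Å at the reactant end of the path, and the saddle point has O8-H8 measuring 1.04 Å at the transition state. The forecast of 1.05 Å for O8-H8 was 0.01 Å too long, which counts as a hit. Its new partner is still some way off in the geometry: O8-H8 at the transition state, 1.04 Å, is shorter than H8-O6, 1.51 Å. The peroxide link is the remaining bond to inspect, with O8-O5 measuring 1.42 Å at the reactant end of the path and then O8-O5 measuring 1.84 Å at the transition state.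

Lengths alone leave the progress of each bond open. For that question, by bond order is meant the Wiberg bond order in the IAO basis, by charge the IAO charge, at B3LYP-D3(BJ)/def2-SVP. On the carbon side, C4-O8 has covered 39% of the way to its product bond order at the transition state, and C7-O8 has covered 37% of the way to its product bond order. On the peroxide and hydrogen side, O8-O5 has covered 48% of the way to its product bond order, while O8-H8 has covered 18% of the way to its product bond order. On average the several forming and breaking bonds stand at 33% of their change in bond order. The blind forecast that the transition state would be central does not hold: the saddle point is early. The path has a single stage. The motion across the saddle point tells a matching part of the story: O8-O5 makes up 31% of the stretching of the several forming and breaking bonds in the imaginary mode, and O8-H8 makes up 2% of the stretching of the several forming and breaking bonds in the imaginary mode.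

That leaves the energy, which comes last here because it rests on all of this geometry. Here the level is M06-2X/def2-TZVP//B3LYP-D3(BJ)/def2-SVP in the gas phase, energies are told in free energy (harmonic, 1 atm) and a barrier is measured from the separated molecules, save where something else is named. What each partner pays to reach its saddle-point geometry is the natural opening: the electronic distortion energy of partner A at B3LYP-D3(BJ)/def2-SVP in the gas phase, 2.4 kcal/mol, is smaller than that of partner B, 29.3 kcal/mol. Against that cost stands an electronic interaction energy of -14.8 kcal/mol between the two distorted partners at the transition state at B3LYP-D3(BJ)/def2-SVP in the gas phase. The whole step carries a reaction energy that comes to -49.8 kcal/mol between the separate, relaxed molecules of the two sides, in free energy (harmonic, 1 atm) at M06-2X/def2-TZVP//B3LYP-D3(BJ)/def2-SVP in the gas phase. Finally, the height of the climb: one set of structures, the saddle point and the minima on both sides as optimised at B3LYP-D3(BJ)/def2-SVP, gives a barrier in free energy (harmonic, 1 atm) above the separated molecules in the gas phase of 27.6 kcal/mol at B3LYP-D3(BJ)/def2-SVP, 30.7 kcal/mol at PBE0-D3(BJ)/def2-SVP, 33.1 kcal/mol at PBE0-D3(BJ)/def2-TZVP, 37.3 kcal/mol at ωB97X-D/def2-SVP and 43.7 kcal/mol at M06-2X/def2-TZVP. The blind forecast of 30.0 kcal/mol for the barrier in free energy (harmonic, 1 atm) above the separated molecules at M06-2X/def2-TZVP//B3LYP-D3(BJ)/def2-SVP in the gas phase was 13.7 kcal/mol too low. On the same geometries the more reliable ωB97M-V/def2-TZVP puts this step's barrier 4.7 kcal/mol lower than M06-2X/def2-TZVP does.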